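Each atom of the ring in `O=[C:9]1[CH2:7][C@@H:4](c2ccccn2)[O:2]1>>O=[C:9]=[O:2].c1ccc([CH:4]=[CH2:7])nc1` carries its own groups: C4 bears a hydrogen and a pyridine ring, C7 two hydrogens, C9 an exocyclic carbonyl oxygen, and O2 nothing beyond its two ring bonds. The step drawn here, read from left to right, is a loss of carbon dioxide from a beta-lactone ([2+2] cycloreversion to an alkene).

The reactant is a single molecule with a four-membered ring that runs through O2, C9, C7 and C4 and closes by the bond from C4 back to O2. C9 is thus the carbonyl carbon of an ester group held within the ring, and O2 is the ester's ring oxygen. C7 is a methylene carbon between C9 and C4. C4 is the one stereocentre of the molecule. The pyridine ring is attached to C4 through the ring carbon next to its nitrogen, so the nitrogen stands two bonds from C4. No other substituent stands on the four-membered ring, and the atoms of the pyridine ring carry no labels because none of its bonds appears among the changes.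

Two bonds of the four-membered ring break, C7-C9 and C4-O2, and they lie on opposite sides of it. The remaining two ring bonds stay in place with a new order: C7-C4 rises to a double bond, and O2-C9 rises to a double bond. Two molecules result: `O=[C:9]=[O:2]`, in which C9 bears two oxygens and nothing else, and `[CH2:7]=[CH:4]c1ccccn1`, in which C4 bears its hydrogen and the pyridine ring, C7 keeps its two hydrogens, and the stereocentre at C4 is gone.

Geometries from B3LYP-D3(BJ)/def2-SVP; on them electronic energies in the gas phase, barriers from the reactant at its lowest located minimum. +7.2 kcal/mol: by so much this step's barrier moves from B3LYP-D3(BJ)/def2-SVP, 34.4 kcal/mol, to ωB97M-V/def2-TZVP, 41.6 kcal/mol. For that change the class's median is +6.4 kcal/mol over 166 steps computed alike; eight of ten lie between +4.3 kcal/mol and +8.0 kcal/mol; this step lies inside that span. For a next step of this class computed alike: add the class's median to the barrier at B3LYP-D3(BJ)/def2-SVP and allow for 2.1 kcal/mol: so near the sum came to the barrier at ωB97M-V/def2-TZVP in eight of ten or more of these steps. This step's own sum, 40.8 kcal/mol, misses its barrier at ωB97M-V/def2-TZVP by 0.8 kcal/mol: within the allowance.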